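`C[Si-:3](C)[S@@H+:9]CCc1ccccc1Cl`

The bonds to be made and broken are Si3-H9 and S9-H9 in the step drawn as `C[Si-:3](C)[S@@H+:9]CCc1ccccc1Cl>>C[SiH:3](C)[S:9]CCc1ccccc1Cl`. The step drawn here, read from left to right, is a shift of a hydrogen from sulfur to silicon in the Lewis adduct of a silylene with a single thiol molecule, the second half of the insertion into the S-H bond, computed in the gas phase. The reactant `C[Si-:3](C)[S@@H+:9]CCc1ccccc1Cl` is a neutral molecule with two formal charges on neighbouring atoms: Si3 carries the negative charge and S9 the positive one. Si3 bears two methyl groups and is bonded to S9, which gives it three bonds in all. S9 also has three bonds: to Si3, to H9 and to a methylene carbon. That methylene carbon starts a two-carbon chain ending on a benzene ring, and the ring carries a chlorine on the carbon next to the one that bears the chain. S9-H9 breaks and Si3-H9 forms, and the two heavy atoms involved are neighbours in the reactant. In the product `C[SiH:3](C)[S:9]CCc1ccccc1Cl` Si3 now bears the former H9 as its fourth substituent, S9 has two bonds and no hydrogen, and both formal charges are gone. Geometries from B3LYP-D3(BJ)/def2-SVP; on them electronic energies in the gas phase, barriers from the reactant at its lowest located minimum. Between B3LYP-D3(BJ)/def2-SVP and ωB97M-V/def2-TZVP this step's barrier moves by +4.9 kcal/mol: from 9.3 kcal/mol to 14.2 kcal/mol. That move has a median of +3.7 kcal/mol in its class (141 steps computed alike) and runs from +2.9 kcal/mol to +4.8 kcal/mol in eight of ten: this step lies over the upper end of that span. Take what B3LYP-D3(BJ)/def2-SVP gives for the barrier of a next step computed alike, add the class's median, and the result estimates the ωB97M-V/def2-TZVP barrier within an allowance of 1.1 kcal/mol: eight of ten or more of the counted steps lay inside. With nothing added this step's barriers at B3LYP-D3(BJ)/def2-SVP and at ωB97M-V/def2-TZVP lie 4.9 kcal/mol apart; once the median is added the distance is 1.2 kcal/mol (the sum: 13.0 kcal/mol): outside the allowance. This step is itself among the 141 steps counted.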